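Which bonds have to be made and broken in the step `COc1ccc(/[CH:8]=[N+:2](/C)[O-:1])cc1.C1[CH:3]=[CH:9]1>>COc1ccc([C@@H:8]2[N:2](C)[O:1][C@H:9]3C[C@@H:3]23)cc1`, and what is each molecule on its two sides?

C8-C3 and O1-C9 have to be made. No pair of atoms parts completely: C8-N2 drops to a single bond, and C3-C9 drops to a single bond. As drawn, from left to right, this step is a 1,3-dipolar cycloaddition of a nitrone to an alkene.

The nitrone `COc1ccc(/[CH:8]=[N+:2](/C)[O-:1])cc1` has its reacting atoms in an open chain. Its C8 bears one hydrogen and a benzene ring with a methoxy group para to C8. N2 bears a methyl group and O1; it carries the positive formal charge, and O1 carries the negative one. The alkene `[CH:9]1=[CH:3]C1` is cyclopropene, a three-membered ring of C3, C9 and one methylene group. C3 and C9 are joined by the double bond, and each bears one hydrogen.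

The product `COc1ccc([C@H:8]2[C@@H:3]3C[C@@H:9]3[O:1][N:2]2C)cc1` is a single neutral molecule with two fused rings. The new bonds C8-C3 and O1-C9 close a five-membered ring running through C8, N2, O1, C9 and C3. C3-C9 is the edge that this ring shares with the three-membered ring, whose methylene group bridges C3 and C9. C8 now has four single bonds: to N2, to C3, to its hydrogen and to the benzene ring. N2 has three single bonds, to C8, O1 and the methyl group, and O1 has two, to N2 and C9; neither atom bears a formal charge. The product is drawn with a defined configuration at C8, C3 and C9.

One set of geometries, optimised at B3LYP-D3(BJ)/def2-SVP, serves both levels; the energies are electronic, in the gas phase; by reaction energy is meant the difference between the separate, relaxed molecules of the two sides. At B3LYP-D3(BJ)/def2-SVP this step's reaction energy is -48.4 kcal/mol; at B3LYP-D3(BJ)/def2-TZVP it is -41.7 kcal/mol, a shift of +6.7 kcal/mol. In this class, with 482 steps counted, the median shift is +7.3 kcal/mol, with eight of ten between +6.2 kcal/mol and +8.4 kcal/mol; this step is among those counted and lies inside that span. For a further step in this class, the reaction energy at B3LYP-D3(BJ)/def2-TZVP is estimated as the one at B3LYP-D3(BJ)/def2-SVP plus 7.3 kcal/mol, usually to within 1.1 kcal/mol, that span's farthest reach from its median; that margin is on the change of level alone. Worked on this step, -48.4 kcal/mol plus 7.3 kcal/mol makes -41.1 kcal/mol; the value computed at B3LYP-D3(BJ)/def2-TZVP is -41.7 kcal/mol; the two values lie 0.6 kcal/mol apart, inside the margin.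

How often such an estimate holds was counted on some computed cases of the class; for further cases it may hold less often.

With the geometries unchanged, a better level, ωB97M-V/def2-TZVP, gives this step a reaction energy of -53.7 kcal/mol.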